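`N#Cc1cccc([C:3]#[C:9][CH2:2][O:5][CH:6]=[CH2:8])c1`

Note to self, read the groups off the drawing: C3 is an alkyne carbon with no hydrogen, and it carries a benzene ring that has a cyano group meta to the alkyne. Its alkyne partner C9 is joined to the methylene carbon C2, C2 is joined to the ether oxygen O5, and O5 is joined to a vinyl group, with C6 bearing one hydrogen and C8 as the methylene end. The step as drawn: `N#Cc1cccc([C:3]#[C:9][CH2:2][O:5][CH:6]=[CH2:8])c1>>N#Cc1cccc([C:3]([CH2:8][CH:6]=[O:5])=[C:9]=[CH2:2])c1`. The step drawn here, read from left to right, is a propargyl Claisen-type [3,3]-sigmatropic rearrangement to an allene.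

Left side: an open-chain ether with a propargyl arm and a vinyl arm on O5. Right side: an allene running C3, C9, C2, with C2 as its methylene end and C9 as its central carbon. C3 now holds the benzene ring and a two-carbon aldehyde chain, C8 then C6, and the hydrogen on C6 is the aldehyde hydrogen. The new sigma bond is C8-C3, which forms between the vinyl methylene end and the aryl-bearing alkyne carbon. O5-C2 breaks. C6-O5 rises to a double bond, the aldehyde carbonyl. C8-C6 drops to a single bond. C2-C9 rises to a double bond. C9-C3 drops to a double bond.

The comparison is of electronic energies in the gas phase; the geometries come from B3LYP-D3(BJ)/def2-SVP and stay the same at both levels; each reaction energy is taken between the reactant and the product, each at its lowest located minimum. At M06-2X/def2-TZVP this step's reaction energy is -17.5 kcal/mol; at ωB97M-V/def2-TZVP it is -20.8 kcal/mol; that is a shift of -3.3 kcal/mol. For this class (197 counted steps), the shift has its median at -3.1 kcal/mol; -3.8 kcal/mol to -2.7 kcal/mol holds eight of ten; this step is among those counted and lies inside that span. On a further step of the class, its reaction energy at M06-2X/def2-TZVP less 3.1 kcal/mol stands for the one at ωB97M-V/def2-TZVP, give or take 0.7 kcal/mol (how far the span above reaches from its median); that margin is on the change of level alone. This step by the rule: -17.5 kcal/mol less 3.1 kcal/mol comes to -20.6 kcal/mol; the calculation at ωB97M-V/def2-TZVP has -20.8 kcal/mol; the difference, 0.2 kcal/mol, is inside the margin.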